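Take this step and read it off the drawing: `C[C:6](=[CH:1][CH-:7][N+:9](CC#N)=[CH2:10])[CH3:5]>>C[C:6](/[CH:1]=[CH:7]\[N:9](CC#N)[CH3:10])=[CH2:5]`. Which groups sit at the reacting atoms? C5 is a methyl carbon on C6, and C6 bears a second methyl group besides; C10 is a methylene end, doubly bonded to N9, and N9 carries the formal positive charge and a cyanomethyl group. As drawn, from left to right, this step is a [1,6] shift of hydrogen from a methyl group, cis to the dipole on the far carbon of the vinyl group, to the methylene end of a vinyl azomethine ylide, giving an N-methyl-1-aminodiene. Where is the negative charge? It stands on C7, the carbon between N9 and C1, and C1 is doubly bonded to C6. The chain of reacting atoms runs C5, C6, C1, C7, N9, C10, with H5 on C5 at its start. Which bonds change? H5-C5 breaks and H5-C10 forms. C5-C6 rises to a double bond, C1-C7 rises to a double bond, C6-C1 drops to a single bond, and N9-C10 drops to a single bond. What is new in the product? C5 is a methylene end, C10 is a methyl group on a neutral N9, and the formal charges are gone. The class here is one where one molecule passes through the saddle point; the barriers stand above the reactant at its lowest located minimum, and B3LYP-D3(BJ)/def2-SVP, gas phase, supplied energies, geometries and harmonic frequencies. The energy that vibrations keep at absolute zero, the zero-point energy, differs between starting point and saddle point: that difference is added to the electronic barrier. The electronic barrier of this step, 6.0 kcal/mol, becomes 4.5 kcal/mol with zero-point energy: the correction amounts to -1.5 kcal/mol. Over 127 counted steps of the class: a median correction of -1.6 kcal/mol, -2.1 kcal/mol to -1.2 kcal/mol for four in five; this step's correction lies inside that range. For a further step of the class: its electronic barrier less 1.6 kcal/mol, margin 0.5 kcal/mol: enough in at least four of five counted steps. The rule's answer for this step is 4.4 kcal/mol, the calculated barrier 4.5 kcal/mol; they part by 0.1 kcal/mol: inside the margin.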